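`C[c:6]1[n:11][n:10][cH:2][n:5][n:9]1.CS[C:4]#[CH:8]`

The bonds to make are C6-C4 and C2-C8, in this step: `C[c:6]1[n:11][n:10][cH:2][n:5][n:9]1.CS[C:4]#[CH:8]>>CS[C:4]1=[CH:8][C@H:2]2[N:10]=[N:11][C@:6]1(C)[N:9]=[N:5]2`. As drawn, nothing breaks outright. The ring bonds change instead: C6-N9, C6-N11, N5-C2 and N10-C2 each drop to a single bond, while N9-N5 and N11-N10 each rise to a double bond, and the triple bond C4-C8 ends up double. C6 carries the methyl group, C4 the methylthio group, and C2 and C8 each carry a hydrogen, so the methyl-bearing ring carbon joins the sulfur-bearing alkyne carbon. C6 and C2 start out linked through N11-N10 on one side and N9-N5 on the other, and C4-C8 becomes a third link between them.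

As drawn, from left to right, this step is a Diels-Alder reaction of an azine with an alkyne.

How high is the climb to the saddle point of this step? From which starting point does one count it? And how far does the figure move when the same structures are handed to another level of theory, or put into a solvent?

Energies are given in electronic energy at ωB97M-V/def2-TZVP//B3LYP-D3(BJ)/def2-SVP in the gas phase and a barrier is counted from the separated molecules, unless something else is named. On that count the climb comes out as a 17.8 kcal/mol barrier in electronic energy above the separated molecules at ωB97M-V/def2-TZVP//B3LYP-D3(BJ)/def2-SVP in the gas phase. Two partners offer a second starting point, the complex that they form. Measured from there, the same saddle point carries a 22.5 kcal/mol barrier in electronic energy above the complex of the two partners at ωB97M-V/def2-TZVP//B3LYP-D3(BJ)/def2-SVP in the gas phase. How far apart do the two starting points lie at the level that supplied the geometries? Counted from the complex of the two partners the barrier in electronic energy at B3LYP-D3(BJ)/def2-SVP in the gas phase is 6.5 kcal/mol higher than counted from the separated molecules. The depth of the complex is no sharp number here: in a double-zeta basis close partners borrow each other's basis functions, and that lowers both the complex and the transition state by a few kcal/mol against the separated molecules.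

Now hold the structures still and change only the level of theory. Keeping the structures of the saddle point and of the minima on both sides as B3LYP-D3(BJ)/def2-SVP gave them, the barrier in electronic energy above the separated molecules in the gas phase is 13.3 kcal/mol at B3LYP-D3(BJ)/def2-SVP, 12.4 kcal/mol at B3LYP-D3(BJ)/6-31G(d), 15.6 kcal/mol at M06-2X/6-311+G(d,p), 19.1 kcal/mol at ωB97X-D/6-311+G(d,p) and 17.8 kcal/mol at ωB97M-V/def2-TZVP. Each of these can be set against the level of the geometries. With the functional kept, going from B3LYP-D3(BJ)/def2-SVP to B3LYP-D3(BJ)/6-31G(d)//B3LYP-D3(BJ)/def2-SVP, in electronic energy in the gas phase, moves the barrier, counted from the separated molecules, by 0.9 kcal/mol: the two values count as about the same. With the functional changed, going from B3LYP-D3(BJ)/def2-SVP to M06-2X/6-311+G(d,p)//B3LYP-D3(BJ)/def2-SVP, in electronic energy in the gas phase, raises the barrier, counted from the separated molecules, by 2.3 kcal/mol, and going from B3LYP-D3(BJ)/def2-SVP to ωB97X-D/6-311+G(d,p)//B3LYP-D3(BJ)/def2-SVP, in electronic energy in the gas phase, raises the barrier, counted from the separated molecules, by 5.8 kcal/mol.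

Last comes the solvent, with two continuum models for each of two liquids. At B3LYP-D3(BJ)/def2-SVP, in electronic energy, a conductor-like polarizable continuum model of acetonitrile in place of the gas phase moves the barrier, counted from the separated molecules, by 0.3 kcal/mol: the two values count as about the same, and at B3LYP-D3(BJ)/def2-SVP, in electronic energy, the SMD (solvation model based on density) continuum model of acetonitrile in place of the gas phase raises the barrier, counted from the separated molecules, by 1.9 kcal/mol. The second liquid gets the same treatment. At B3LYP-D3(BJ)/def2-SVP, in electronic energy, a conductor-like polarizable continuum model of toluene in place of the gas phase moves the barrier, counted from the separated molecules, by 0.3 kcal/mol: the two values count as about the same, and at B3LYP-D3(BJ)/def2-SVP, in electronic energy, the SMD (solvation model based on density) continuum model of toluene in place of the gas phase raises the barrier, counted from the separated molecules, by 2.6 kcal/mol.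

Where does the step lead? The drawn product is `CSC1=C[C@H]2N=N[C@]1(C)N=N2`. The step shows a -36.6 kcal/mol reaction energy in electronic energy between the minima at the two ends of the path at ωB97M-V/def2-TZVP//B3LYP-D3(BJ)/def2-SVP in the gas phase. It also shows a -35.7 kcal/mol reaction energy in electronic energy between the minima at the two ends of the path at B3LYP-D3(BJ)/def2-SVP in the gas phase.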